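In `CO[C:1](=[S:9])[O:3][c:8]1ccc(-c2ccc(C#N)cc2)cc1>>CO[C:1]([S:9][c:8]1ccc(-c2ccc(C#N)cc2)cc1)=[O:3]`, the bond C8-O3 has to break and the bond C8-S9 has to form. As drawn, from left to right, this step is a 1,3 shift of an aryl group from oxygen to sulfur in O-aryl thiono compounds. As drawn, O3-C1 rises to a double bond and C1-S9 drops to a single bond. C1 also carries the methoxy group, and this group stays in place in both structures. C8 is a ring carbon of the aryl group; the ring position opposite it bears a second benzene ring, which carries the cyano group opposite its own link.

How long are the two bonds at C8 at the saddle point, and how far has each changed? The optimised structure has C8-S9 at 2.28 Å and C8-O3 at 1.83 Å at the transition state. For comparison, the ends of the path have C8-O3 measuring 1.39 Å at the reactant end of the path and C8-S9 measuring 1.78 Å at the product end of the path. Charges are IAO charges and bond orders are Wiberg bond orders in the IAO basis, at B3LYP-D3(BJ)/def2-SVP. The saddle point shows a bond order of 0.53 for C8-S9 at the transition state and a bond order of 0.45 for C8-O3. In terms of progress, C8-S9 has made 52% of its change in bond order, and C8-O3 has made 53% of its change in bond order. Within the chain of O3, C1 and S9, the same structure has a bond order of 1.39 for O3-C1 and a bond order of 1.29 for C1-S9.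

What happens to the charge on the two atoms that exchange C8? For O3, the calculation pairs a charge of -0.31 e on O3 at the reactant end of the path with a charge of -0.40 e on O3 at the transition state. For S9, it pairs a charge of -0.18 e on S9 at the reactant end of the path with a charge of -0.04 e on S9 at the transition state. Where does this point lie between reactant and product? The transition state is central, and the path runs in one stage.

How high is the climb? Energies are given in free energy (harmonic, 1 atm) at ωB97M-V/def2-TZVP//B3LYP-D3(BJ)/def2-SVP in the gas phase and a barrier is counted from the reactant at its lowest located minimum, unless something else is named. The calculation gives this step a 43.9 kcal/mol barrier above the reactant at its lowest located minimum, in free energy (harmonic, 1 atm) at ωB97M-V/def2-TZVP//B3LYP-D3(BJ)/def2-SVP in the gas phase. What does a continuum solvent do to the barrier? At B3LYP-D3(BJ)/def2-SVP, in electronic energy, the SMD (solvation model based on density) continuum model of acetonitrile in place of the gas phase moves the barrier, counted from the reactant at its lowest located minimum, by 0.0 kcal/mol: the two values count as about the same. Where does the step end? The computed path closes with a -15.4 kcal/mol reaction energy between the reactant and the product, each at its lowest located minimum, in free energy (harmonic, 1 atm) at ωB97M-V/def2-TZVP//B3LYP-D3(BJ)/def2-SVP in the gas phase.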